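We start at the reactant end of the path, with the left side of this drawing: `C[C:8](C)([C:2]#[CH:5])[O:6][S@:7](=O)C1CC1>>C[C:8](C)=[C:2]=[CH:5][S@@:7](=O)(C1CC1)=[O:6]`. C8 is a carbon with four neighbours: two methyl groups, the alkyne carbon C2 and the oxygen O6. C2 is joined by a triple bond to the end carbon C5, which carries one hydrogen. O6 is joined to the sulfur S7, and S7 also holds a second oxygen and a cyclopropyl ring. On the right side the same atoms are all there, with nothing lost and nothing added. S7 is now bonded to C5 and holds two oxygens as well as the cyclopropyl ring, and C8, C2 and C5 make up an allene chain. The step drawn here, read from left to right, is a [2,3] rearrangement of a propargyl sulfinate to an allenyl sulfone.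

Set the two drawings side by side and the list of changes can be read off. C5-S7 is the new bond. C8-O6 breaks. C2-C8 rises to a double bond, and O6-S7 rises to a double bond. C5-C2 is a triple bond on the left and a double bond on the right. The two methyl groups stay on C8, the cyclopropyl ring stays on S7, and the hydrogen stays on C5. At the transition state the reacting atoms form a ring of five: C5, C2, C8, O6 and S7. The path runs in one stage.

Two notes on the numbers come next. Barriers are counted from the minimum at the reactant end of the path; unless something else is named they are given in electronic energy, in the gas phase, at B3LYP-D3(BJ)/def2-SVP. Bond orders are Wiberg bond orders in the IAO basis.

Now follow the path, and look at the two bonds that the drawing makes or breaks, C5-S7 and C8-O6. In the calculation, 3% of the way along the stretch of the path in which the bonds change the electronic energy at B3LYP-D3(BJ)/def2-SVP in the gas phase lies 18.6 kcal/mol above the minimum at the reactant end of the path; C5-S7 measures 2.62 Å (bond order 0.06), C8-O6 measures 1.50 Å (0.86). Where does the transition state lie? The transition state is reached at 40% of the stretch of the path in which the bonds change. Judged by how far the bond changes have come at the transition state, 45% on average (under 40% early, over 60% late), the transition state is central; the per cent of the stretch says where it lies on the way, which is another measure. How high is it? The computed climb comes out as a 31.4 kcal/mol barrier in electronic energy above the minimum at the reactant end of the path at B3LYP-D3(BJ)/def2-SVP in the gas phase. Next to it the calculation has a 31.5 kcal/mol barrier in electronic energy above the minimum at the reactant end of the path at ωB97M-V/def2-TZVP//B3LYP-D3(BJ)/def2-SVP in the gas phase.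

Go on along the path and turn back to the same pair, C5-S7 and C8-O6. On the computed path, 50% of the way along the stretch of the path in which the bonds change the electronic energy at B3LYP-D3(BJ)/def2-SVP in the gas phase lies 30.5 kcal/mol above the minimum at the reactant end of the path; C5-S7 measures 2.28 Å (bond order 0.37), C8-O6 measures 2.03 Å (0.31). The path goes on beyond the point at 50% of that stretch: the energy there is still 31.7 kcal/mol above the minimum at the product end of the path. For the whole step the calculation gives a -1.2 kcal/mol reaction energy in electronic energy between the minima at the two ends of the path at B3LYP-D3(BJ)/def2-SVP in the gas phase. The def2-SVP basis is too small for the bonds of oxidised sulfur. This step's reaction energy is better taken from ωB97M-V/def2-TZVP, which on the same geometries gives -13.5 kcal/mol.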